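How high is the barrier of the step `c1c(-n2c3ccccc3[c:5](n2)[Cl:8])cc(c([C@H](NC(C2(CC2)NC(c2cnc(s2)OC)=O)=O)C)c1)F.C[S-:7]>>c12c([c:5](nn1-c1cc(c([C@H](NC(=O)C3(CC3)NC(c3cnc(OC)s3)=O)C)cc1)F)[S:7]C)cccc2.[Cl-:8]`, and how long are the two changing bonds at its transition state?

The forecaster reasoned that in the gas phase no long-lived addition intermediate should form, with one transition state in which C5-S7 and C5-Cl8 would both be partly made. In kind, the step is an attack by an anionic nucleophile on a halogen-bearing aromatic carbon. In the drawing, C5 stands in the five-membered ring fused to a benzene ring, bonded to a ring nitrogen and to Cl8. C5-S7 forms and C5-Cl8 breaks.

The forecaster judged that the ring nitrogen next to C5 could take up negative charge, which would activate that carbon. It reasoned that the aryl group on the other ring nitrogen, with its fluorine, should withdraw a little further. The forecaster thought the five-membered ring fairly electron-rich and the fused benzene ring limited in delocalisation, and it concluded that the activation would stay moderate. The thiolate was expected to bind to polarised hydrogens of the substrate, the amide hydrogens above all, and that binding would be partly given up when sulfur reached the ring carbon. It judged that the thiolate would be less basic and less nucleophilic than an alkoxide. The forecaster argued that these points would push the barrier up. The forecaster reasoned that the size of sulfur would keep C5-S7 long at the transition state. It expected C5-Cl8 to be clearly stretched there.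

The neural network potential OrbMol v2 yielded both energies and geometries. Barriers start from the two partners' complex, as gas-phase free energy (low modes treated after Grimme, 298 K, 1 atm).

The step has a barrier that comes to 13.5 kcal/mol. The blind forecast of 24.0 kcal/mol for the barrier came out 10.5 kcal/mol too high. The same step carries a -32.9 kcal/mol reaction energy from start to end of the path, the products staying together as one complex. A single arrangement and conformer of the partners was followed, and a lower one may exist.

Now the two bonds. Charges and Wiberg bond orders were computed with GFN2-xTB. For the bond to sulfur, the calculation sets C5-S7 measuring 1.74 Å at the end of the path beside C5-S7 measuring 2.19 Å in the transition structure. The guess of 2.15 Å for C5-S7 came out 0.04 Å too short. The same structure also has C5-S7 with a bond order of 0.51.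

The bond to chlorine comes next, with C5-Cl8 with a bond order of 0.87. The optimised structures pair C5-Cl8 measuring 1.71 Å at the start of the path with a C5-Cl8 distance of 1.82 Å at the saddle. The forecast of 2.15 Å for C5-Cl8 ended up 0.33 Å too long. The potential aims to copy ωB97M-V in def2-TZVPD. To agree with DFT on like steps, the energy of the saddle point was lowered by three tenths of a kcal/mol.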